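`C/[N:6]=[N+:2](\C)[N-:7]C(=O)C(F)(F)F.Cl[C:4]#[CH:9]>>C[N:6]1[N:2](C)[N:7](C(=O)C(F)(F)F)[CH:9]=[C:4]1Cl`

`CN(C)C(=O)[N-:7]/[N+:2](C)=[N:6]/C.Cl[C:4]#[CH:9]>>CN(C)C(=O)[N:7]1[N:2](C)[N:6](C)[C:4](Cl)=[CH:9]1`

The two reactions shown share their class: either one, taken from left to right as drawn, is a 1,3-dipolar cycloaddition of an azimine to an alkyne.

The single change between the two structures is the group on N7: a trifluoroacetyl group in the trifluoroacetyl member, a dimethylcarbamoyl group in the dimethylcarbamoyl member. On the left-hand side of each reaction stand two molecules. One is an open chain of three nitrogen atoms, N6, N2 and N7, with a methyl group on N6 and another on N2, a double bond N6-N2, a formal positive charge on N2 and a formal negative charge on N7. The other is an alkyne with chlorine on C4 and hydrogen on C9. On the right-hand side of each stands one neutral molecule, a ring of five atoms running N6, N2, N7, C9, C4. The new bonds are N6-C4 and N7-C9. N6-N2 drops to a single bond, and C4-C9 drops to a double bond. No bond is broken, and the right-hand side carries no formal charges. The changed group is bonded through its carbonyl carbon directly to N7 on both sides: on the left-hand side to the end of the chain, on the right-hand side to a ring atom. N7 is itself an end of the new bond N7-C9.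

At neither level is a structure relaxed again: reactants and products stand as optimised at B3LYP-D3(BJ)/def2-SVP; the four reaction energies are electronic energies, computed for the gas phase; which member has the lower, that is the more negative, reaction energy is said only for differences above 1.0 kcal/mol; one definition serves both members: right-hand side less left-hand side, taken between the separate, relaxed molecules of the two sides. At B3LYP-D3(BJ)/def2-SVP the trifluoroacetyl member shows a reaction energy of -69.6 kcal/mol, the dimethylcarbamoyl member one of -63.5 kcal/mol; the two differ by 6.1 kcal/mol, with the trifluoroacetyl member the lower. At B3LYP-D3(BJ)/def2-TZVP the reaction energy of the trifluoroacetyl member is -59.1 kcal/mol and that of the dimethylcarbamoyl member -55.1 kcal/mol; the two differ by 4.0 kcal/mol, with the trifluoroacetyl member the lower. The difference, the dimethylcarbamoyl member's reaction energy less the trifluoroacetyl member's, is itself a reaction energy: that of a formal exchange, the dimethylcarbamoyl member's reaction run forwards and the trifluoroacetyl member's run backwards. Between B3LYP-D3(BJ)/def2-SVP and B3LYP-D3(BJ)/def2-TZVP the shifts in reaction energy are +10.5 kcal/mol for the trifluoroacetyl member, +8.4 kcal/mol for the dimethylcarbamoyl member: the difference goes from +6.1 kcal/mol to +4.0 kcal/mol, a change of 2.1 kcal/mol. The count for this class covers 590 pairs built from 390 reactions: the median shift of a reaction energy is 9.5 kcal/mol in size, the median change of a difference 1.1 kcal/mol; eight in ten differences change by 1.8 kcal/mol or less; for the 463 pairs that can be ranked at B3LYP-D3(BJ)/def2-SVP, the ranking at B3LYP-D3(BJ)/def2-TZVP is the same in 425, reversed in none and too close to call in 38; the pairs counted for the class include this pair. Looking ahead to the next pair of this class, the difference at B3LYP-D3(BJ)/def2-TZVP can be put equal to the one at B3LYP-D3(BJ)/def2-SVP, a rule that is off by 1.8 kcal/mol or less eight times out of ten; of the 463 ranked pairs the ranking survives in 425; a difference changes by 1.1 kcal/mol in the median, a reaction energy on its own shifts by 9.5 kcal/mol: at least twice as much; the accuracy of either level is not what these counts test. This pair's own difference changes by 2.1 kcal/mol between the two settings, outside the rule's 1.8 kcal/mol; and the trifluoroacetyl member keeps the lower reaction energy from B3LYP-D3(BJ)/def2-SVP to B3LYP-D3(BJ)/def2-TZVP.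

How often such an estimate holds was counted on some computed cases of the class; for further cases it may hold less often.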